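How high is the barrier of this rearrangement, and where along the path does its transition state sit?

Let us begin with what a forecaster could see, and what not. It had the structures, the bonds that change, the level of theory and the medium, and it had no number from the calculation. Here is the step as drawn: `CO[Si](OC)(OC)/[CH:3]=[CH:5]\[CH2:1][O:9][CH:4]=[CH2:7]>>CO[Si](OC)(OC)[C@H:3]([CH2:7][CH:4]=[O:9])[CH:5]=[CH2:1]`. The step drawn here, read from left to right, is a Claisen-type [3,3]-sigmatropic rearrangement of an allyl vinyl or allyl aryl ether, sulfide or amine.

Read the left side along the chain. The trimethoxysilyl group sits on C3, C3 is double-bonded to C5, C5 is joined to C1, C1 to O9, O9 to C4, and C4 is double-bonded to C7. Across the double bond between C3 and C5, the silyl group stands cis to C1. In the step, C7-C3 forms and O9-C1 breaks. C4-O9 rises to a double bond and C1-C5 rises to a double bond, while C7-C4 drops to a single bond and C5-C3 drops to a single bond. On the right side, C3 holds the silyl group, a vinyl group made of C5 and C1, and the methylene C7, which is bonded to the aldehyde carbon C4. The six atoms C3, C5, C1, O9, C4 and C7 make up the ring of the transition state, and that ring is a chair.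

Now follow the forecaster through these structures. The forecaster reasoned that the silyl group must sit axially in a chair. That placement should carry some cost. The forecaster expected a barrier a little above that of a simple allyl vinyl ether. The forecaster pictured C7-C3 as long at the transition state. The forecaster expected O9-C1 to be stretched to a shorter distance than that. Bond making and bond breaking should stand at a similar stage. The forecaster concluded that the transition state would lie centrally between reactant and product.

Now we can open the calculation. For the energies below, energies are given in free energy (harmonic, 1 atm) at ωB97M-V/def2-TZVP//B3LYP-D3(BJ)/def2-SVP in the gas phase, unless something else is named, and a barrier is counted from the reactant at its lowest located minimum. Your question about height is answered by a 32.4 kcal/mol barrier in free energy (harmonic, 1 atm) above the reactant at its lowest located minimum at ωB97M-V/def2-TZVP//B3LYP-D3(BJ)/def2-SVP in the gas phase. The blind forecast of 28.0 kcal/mol for the barrier in free energy (harmonic, 1 atm) above the reactant at its lowest located minimum at ωB97M-V/def2-TZVP//B3LYP-D3(BJ)/def2-SVP in the gas phase came out 4.4 kcal/mol too low. For the step as a whole, the balance is a -16.9 kcal/mol reaction energy in free energy (harmonic, 1 atm) between the separate, relaxed molecules of the two sides at ωB97M-V/def2-TZVP//B3LYP-D3(BJ)/def2-SVP in the gas phase.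

Next, take the forming bond. The product has C7-C3 measuring 1.55 Å at the product end of the path, and the optimised saddle point has C7-C3 measuring 2.37 Å at the transition state. The forecast of 2.25 Å for C7-C3 came out 0.12 Å too short, which counts as a hit.

The breaking bond comes next, with O9-C1 measuring 1.43 Å at the reactant end of the path and O9-C1 measuring 1.93 Å at the transition state. The forecast of 1.95 Å for O9-C1 came out 0.02 Å too long, which counts as a hit.

To place the transition state on the path, we need the electrons as well as the distances. Here, bond orders are Wiberg bond orders in the IAO basis and charges are IAO charges, at B3LYP-D3(BJ)/def2-SVP. The two bonds named in the drawing carry a C7-C3 bond order of 0.30 at the transition state and an O9-C1 bond order of 0.43. In the vinyl part of the ring, the calculation has a C4-O9 bond order of 1.40 and a C7-C4 bond order of 1.50. In the allyl part, the computed structure has a C1-C5 bond order of 1.38 and a C5-C3 bond order of 1.51.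

Look also at the two atoms of the breaking bond. The oxygen has a charge of -0.33 e on O9 at the reactant end of the path and then a charge of -0.41 e on O9 at the transition state. Its partner has a charge of -0.05 e on C1 at the reactant end of the path and then a charge of -0.13 e on C1 at the transition state.

Now for the shape of the journey. The path runs in one stage. C7-C3 has covered 31% of the way to its product bond order at the transition state, while O9-C1 has covered 54% of the way to its product bond order. At the transition state, C7-C3 is less advanced than O9-C1, with a synchronicity of 0.73 at the transition state. The forecaster expected bond making and bond breaking at a similar stage, but they stand further apart than that. On average the two forming and breaking bonds stand at 42% of their change in bond order at the transition state. The blind forecast that the transition state would be central holds: this is a central transition state.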